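`C/[N+:7]([CH2-:4])=[CH:8]\c1ccc(F)cc1.CS[C:3]#[CH:1]>>CS[C:3]1=[CH:1][C@H:8](c2ccc(F)cc2)[N:7](C)[CH2:4]1`

`C/[N+:7]([CH2-:4])=[CH:8]\c1ccc(F)cc1.Cl[C:3]#[CH:1]>>C[N:7]1[CH2:4][C:3](Cl)=[CH:1][C@@H:8]1c1ccc(F)cc1`

Taken from left to right as drawn, the one reaction is a 1,3-dipolar cycloaddition of an azomethine ylide to an alkyne and so is the other.

One swap separates the two drawings: the methylthio member carries a methylthio group on C3 of the alkyne, and the chloro member carries a chlorine atom on that carbon. Each left-hand side holds two molecules. One is the ylide, shared by both members: C4 is a methylene end with a formal minus charge, bonded to N7, which has a formal plus charge and a methyl group. N7 is double-bonded to C8, and C8 bears a hydrogen and the fluorophenyl ring. The other molecule is the alkyne, with C1 bearing a hydrogen and triple-bonded to C3. Each right-hand side holds one molecule, with a five-membered ring made of N7, C4, C3, C1 and C8, and with no formal charges. Two new bonds close that ring: C8-C1 and C4-C3. No link between two atoms is cut outright, but C8-N7 drops to a single bond, and C1-C3 is triple on the left and double on the right. The varied group stands directly on C3 on both sides, so it sits on an atom whose bonds change. On the right, C3 is the ring carbon that holds the new bond to C4 and the double bond to C1.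

Two reaction energies within 1.0 kcal/mol of each other are too close to call; otherwise the more negative one is named as the lower; either member's reaction energy is a difference between the separate, relaxed molecules of the two sides: right-hand side less left-hand side; reactants and products keep the structures optimised at B3LYP-D3(BJ)/def2-SVP, where their harmonic frequencies are computed as well; the reaction energies compared come from the single level B3LYP-D3(BJ)/def2-SVP, for the gas phase; free energy is meant at 298.15 K, with each molecule as an ideal gas at 1 atm; both reactions join two molecules into one; the entropy lost with the free motion of two molecules enters only the free energy, with a plus sign.

In electronic energy the reaction energy of the methylthio member is -87.2 kcal/mol and that of the chloro member -91.7 kcal/mol, so that the chloro member lies 4.5 kcal/mol lower.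

Taken in free energy, the reaction energy is -69.0 kcal/mol in the methylthio member's case and -75.5 kcal/mol in the chloro member's: the chloro member is lower in reaction energy by 6.5 kcal/mol.

The difference, the chloro member's reaction energy less the methylthio member's, is itself a reaction energy: that of a formal exchange, the chloro member's reaction run forwards and the methylthio member's run backwards.

From electronic energy to free energy, +18.2 kcal/mol is the shift of the methylthio member's reaction energy and +16.2 kcal/mol that of the chloro member's; that takes the difference from -4.5 kcal/mol to -6.5 kcal/mol: a change of 2.0 kcal/mol.

Within the class (545 counted pairs from 374 reactions), a pair's difference changes by a median of 0.7 kcal/mol, against 17.7 kcal/mol for a reaction energy alone, both as sizes; in eight pairs out of ten the change is 1.6 kcal/mol or less; a lower member can be named in electronic energy in 468 pairs: in free energy the same member is lower in 429, the other in none, and the call is too close in 39; that count includes this pair.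

In the case of one more pair from this class, take the difference in free energy to be its value in electronic energy: within 1.6 kcal/mol of that value eight times out of ten; the lower member stays the lower in 429 of 468 pairs that can be ranked; one reaction energy alone shifts by 17.7 kcal/mol in the median, at least double the 0.7 kcal/mol of a difference; the 1.6 kcal/mol reflects how the differences scatter, not how accurate the harmonic treatment is.

For this pair the rule is off by 2.0 kcal/mol, a miss outside the 1.6 kcal/mol that covers eight pairs in ten; the ranking is the same both times: the chloro member lies lower in electronic energy and in free energy.

How often such an estimate holds was counted on some computed cases of the class; for further cases it may hold less often.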